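What happens to the bonds of this chlorophenyl-bearing four-membered ring when it opens, and how high is the barrier?

Start with the groups, as drawn in `Clc1ccccc1[C:9]1=[CH:4][CH2:3][CH2:5]1>>Clc1ccccc1[C:9]([CH:4]=[CH2:3])=[CH2:5]`. C9 carries a benzene ring, and the chlorine stands on the benzene carbon right next to the one bonded to C9. The step drawn here, read from left to right, is an electrocyclic ring opening of a cyclobutene.

The reactant, `Clc1ccccc1[C:9]1=[CH:4][CH2:3][CH2:5]1`, holds a four-membered ring of carbon atoms that runs C9, C4, C3, C5 and back to C9. The ring's double bond is C4-C9. C9 bears no hydrogen: its three neighbours are C4, C5 and the benzene ring. C4 bears one hydrogen, while C3 and C5 are methylene groups with two hydrogens each. The aryl group therefore sits on one end of the double bond and is directly attached to the neighbour of C5, whereas C3 is two bonds away from C9.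

One bond breaks: C3-C5, the single bond between the two methylene carbons, on the side of the ring opposite the double bond. C3-C4 rises to a double bond, C9-C5 rises to a double bond, and C4-C9 drops to a single bond. The benzene ring and its carbon-chlorine bond stand outside these changes, and every hydrogen stays on its carbon.

The product, `[CH2:3]=[CH:4][C:9](=[CH2:5])c1ccccc1Cl`, is open-chain at these four carbons, with two new carbon-carbon double bonds linked through the single bond C4-C9: C5 is now a terminal methylene on C9, and C3 a terminal methylene on C4.

Both barriers are electronic energies in the gas phase, counted from the reactant at its lowest located minimum, on geometries from B3LYP-D3(BJ)/def2-SVP. 37.4 kcal/mol at B3LYP/def2-SVP, 36.6 kcal/mol at B3LYP-D3(BJ)/def2-SVP: this step's barrier moves by -0.8 kcal/mol between the two. Eight of ten of the 208 steps of its class computed alike show a move between -1.0 kcal/mol and +0.1 kcal/mol, with a median of -0.7 kcal/mol: this step lies inside that span. Add the class's median to a barrier at B3LYP/def2-SVP: in eight of ten or more of these steps the sum lay within 0.8 kcal/mol of the barrier at B3LYP-D3(BJ)/def2-SVP; on a next step of the class allow for as much. Held against this step: the sum, 36.7 kcal/mol, lies 0.1 kcal/mol from the barrier at B3LYP-D3(BJ)/def2-SVP, 36.6 kcal/mol: inside the allowance.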